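`CS(=O)(=O)[N:6]=[N+:3]=[N-:2].c1ccc([C:1]#[CH:4])nc1`

How high is the barrier for this azide and this alkyne, and does the number depend on the level of theory?

Two bonds have to be made, N6-C4 and N2-C1, in the reaction `CS(=O)(=O)[N:6]=[N+:3]=[N-:2].c1ccc([C:1]#[CH:4])nc1>>CS(=O)(=O)[n:6]1[n:3][n:2][c:1](-c2ccccn2)[cH:4]1`. As drawn, from left to right, this step is a 1,3-dipolar cycloaddition of an azide to an alkyne. N6 is the azide nitrogen that carries the methanesulfonyl group, N2 is the other end of the azide chain, and N3 stands between them. C4 is the alkyne carbon that carries hydrogen, and C1 is the alkyne carbon joined to the pyridine ring. No bond is drawn as breaking outright: N6-N3, N3-N2 and C4-C1 stay in place and end up as bonds of a five-membered ring in the product, with the sulfonyl group on N6 and the pyridine ring on C1.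

At the saddle point the reacting atoms N6, N3, N2, C1 and C4 form a ring of five atoms. That saddle point and the minima on both sides were optimised at B3LYP-D3(BJ)/def2-SVP, and every other level is a single point on those structures. So two questions are open. How high is the saddle point? And what happens to that number at each of the other levels?

For what follows, unless the sentence names something else, read every energy as electronic energy at B3LYP-D3(BJ)/def2-SVP in the gas phase and every barrier as measured from the separated molecules.

Take the shifts one level at a time. To begin, set against B3LYP-D3(BJ)/def2-SVP, B3LYP/6-31G(d)//B3LYP-D3(BJ)/def2-SVP raises the barrier, counted from the separated molecules, by 5.5 kcal/mol; both barriers are in electronic energy in the gas phase. Keeping the basis set of the geometry's own level, set against B3LYP-D3(BJ)/def2-SVP, ωB97X-D/def2-SVP//B3LYP-D3(BJ)/def2-SVP raises the barrier, counted from the separated molecules, by 4.2 kcal/mol; both barriers are in electronic energy in the gas phase. Then, with another functional and another basis set, set against B3LYP-D3(BJ)/def2-SVP, M06-2X/def2-TZVP//B3LYP-D3(BJ)/def2-SVP raises the barrier, counted from the separated molecules, by 7.9 kcal/mol; both barriers are in electronic energy in the gas phase.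

Now the barriers themselves. The geometry's own level supplies the reference, a barrier of 14.7 kcal/mol at B3LYP-D3(BJ)/def2-SVP in the gas phase, in electronic energy, above the separated molecules. In the same order of levels, the calculation gives a barrier of 20.2 kcal/mol at B3LYP/6-31G(d)//B3LYP-D3(BJ)/def2-SVP in the gas phase, in electronic energy, above the separated molecules. The next single point comes to a barrier of 18.9 kcal/mol at ωB97X-D/def2-SVP//B3LYP-D3(BJ)/def2-SVP in the gas phase, in electronic energy, above the separated molecules. The third single point yields a barrier of 22.6 kcal/mol at M06-2X/def2-TZVP//B3LYP-D3(BJ)/def2-SVP in the gas phase, in electronic energy, above the separated molecules.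

Now the other end of the path, the product side, with the levels in the same order. The geometry's own level has a reaction energy of -72.9 kcal/mol at B3LYP-D3(BJ)/def2-SVP in the gas phase, in electronic energy, between the separate, relaxed molecules of the two sides. Next stands a reaction energy of -67.0 kcal/mol at B3LYP/6-31G(d)//B3LYP-D3(BJ)/def2-SVP in the gas phase, in electronic energy, between the separate, relaxed molecules of the two sides. Then comes a reaction energy of -79.5 kcal/mol at ωB97X-D/def2-SVP//B3LYP-D3(BJ)/def2-SVP in the gas phase, in electronic energy, between the separate, relaxed molecules of the two sides. The last of the four is a reaction energy of -67.5 kcal/mol at M06-2X/def2-TZVP//B3LYP-D3(BJ)/def2-SVP in the gas phase, in electronic energy, between the separate, relaxed molecules of the two sides.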